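`[c:4]1cc(C(n2ccc3c2nccc3)=O)cc(F)c1OC[CH:7]=[CH2:9]`

The bonds to look at are C9-C4 and C9-C7, both marked on the reaction as drawn: `[c:4]1cc(C(n2ccc3c2nccc3)=O)cc(F)c1OC[CH:7]=[CH2:9]>>c1(c[c:4]2[CH2:9][CH:7]COc2c(c1)F)C(=O)n1ccc2c1nccc2`. C9-C4 forms, and C9-C7 turns into a single bond. As drawn, the step is a closure of a six-membered ring by an aryl radical on an allyl group. C4 is the ring carbon with the open valence, and it carries no hydrogen. The ring carbon next to it holds the oxygen of the allyl ether, and the carbon beyond that one holds the fluorine. C9 is the methylene end of the allyl group, and C7 is the inner carbon, bonded to C9 and to the carbon on the oxygen. The carbonyl group sits on the same ring, meta to C4. In the product C7 bears the radical, inside the new ring.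

For the double bond, the computation shows C9-C7 of length 1.32 Å at the start of the path. How close do C9 and C4 come at the saddle point, and how much has C9-C7 stretched there? The computed geometry shows C9-C4 of length 2.33 Å in the transition state and C9-C7 at 1.35 Å at the transition state. On the ring-closed side, the computed structure shows C9-C4 at 1.51 Å in the path's last minimum and C9-C7 at 1.48 Å at the end of the path.

How high is the climb to that geometry? For the heights, numbers mean gas-phase electronic energy, measured from the minimum on the reactant side. The neural network potential OrbMol v2 gave the geometries and energies. The step needs a barrier of 5.4 kcal/mol. Where does the step finish? The balance for the step is a -39.0 kcal/mol reaction energy, from the first minimum to the last. The path started from one initial conformer. The potential stands in for ωB97M-V in def2-TZVPD.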